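`C[O:2][C:3](C)(N)[CH:9](C)[OH:1]`

C3 carries a methyl group, an amino group and the methoxy oxygen O2, and its neighbour C9 carries a methyl group, a hydrogen and the hydroxyl oxygen O1: `C[O:2][C:3](C)(N)[CH:9](C)[OH:1]>>C[O:2][CH:9](C)[C:3](C)(N)[OH:1]`. What changes in this step is this: two carbon-oxygen bonds form and two carbon-oxygen bonds break; the class of this step holds steps that start from one molecule, taken from two public data sets and computed anew, that share one pattern of such changes with it. Of a structure only the changing bonds, and which of them have an atom in common, decide on membership; 9 non-hydrogen atoms is the largest member's size.

The reactant is one open-chain molecule with no ring as drawn. C3 has no hydrogen on it, while C9 has one. The amino nitrogen bears two hydrogens, O2 is an ether oxygen with its own methyl group, and O1 is an alcohol oxygen with one hydrogen. Each of C3 and C9 has four different groups on it, and the drawing gives neither carbon a configuration. In this step C3-O2 breaks and C9-O1 breaks, while C3-O1 forms and C9-O2 forms. At the saddle point the reacting atoms make a ring of four atoms, running C3, O1, C9, O2. In the product `C[O:2][CH:9](C)[C:3](C)(N)[OH:1]`, C3 now bears O1 as a hydroxyl group beside the amino group, and C9 now bears O2 as a methoxy group.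

Counted from the minimum at the reactant end of the path: electronic energies, gas phase, geometries from B3LYP-D3(BJ)/def2-SVP throughout. Between B3LYP/def2-SVP and B3LYP-D3(BJ)/def2-SVP this step's barrier moves by -0.2 kcal/mol: from 68.1 kcal/mol to 67.9 kcal/mol. Its class, 127 steps computed alike, has a median of -0.3 kcal/mol for that change, with eight of ten from -0.6 kcal/mol to 0.0 kcal/mol: this step lies inside that span. In the median the class hardly moves, by -0.3 kcal/mol: what matters is the allowance; take the barrier at B3LYP/def2-SVP of a next step computed alike and add the median of its class; the barrier at B3LYP-D3(BJ)/def2-SVP should lie within 0.3 kcal/mol of that: eight of ten or more of the counted steps lay inside. This step's own two misses: 0.2 kcal/mol with nothing added, 0.1 kcal/mol with the median added (67.8 kcal/mol against 67.9 kcal/mol); the second is within the allowance. The 127 steps counted include this step.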